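Which alkene comes with the lower barrier when a four-membered ring opens, the E-alkene or the Z-alkene? Start with the ring itself, its atoms labelled: `N#CC[C@H:9]1[CH:2]=[CH:5][C:8]1=O`. Walk round it with me. C8 is the carbonyl carbon. C9, its neighbour, carries one hydrogen and the cyanomethyl group. C2 and C5 are joined by the ring double bond, and C5 is bonded to C8.

What has to happen to this ring? Look at the whole change as drawn for the E-alkene: `N#CC[C@H:9]1[CH:2]=[CH:5][C:8]1=O>>N#CC/[CH:9]=[CH:2]/[CH:5]=[C:8]=O`. Now look at the same change for the Z-alkene, drawn from the mirror-image ring, though either enantiomer can take either path: `N#CC[C@@H:9]1[CH:2]=[CH:5][C:8]1=O>>N#CC/[CH:9]=[CH:2]\[CH:5]=[C:8]=O`. What do you see in both? C8-C9 breaks, and no atom leaves the molecule. The ring is gone, and an open chain runs from C9 through C2 and C5 to C8. C2-C9 rises to a double bond, C8-C5 rises to a double bond, and C5-C2 drops to a single bond. C8 ends up with a double bond on each side, one to C5 and one to the oxygen.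

So where is the fork? The bonds that change are the same on both paths, so the paths go by name alone: the double bond at C2-C9 is E on one path and Z on the other. That leaves three questions open. How long is C8-C9 at each transition state? How high is each barrier, counted from the starting ring? And what tells the two transition states apart?

Fix one convention now, for the bonds and charges to come: the bond orders are of Wiberg's kind, in the IAO basis and the charges are IAO charges, at B3LYP-D3(BJ)/def2-SVP.

Follow the E-alkene path up to its saddle point. What has become of the bond that breaks? The optimised structure has C8-C9 at 2.09 Å at the E-alkene transition state. Now take the Z-alkene path and look at the same bond at its saddle point, where the calculation finds C8-C9 at 2.13 Å at the Z-alkene transition state.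

Those are geometries. What do the energies look like? Unless something else is named, an energy here is an electronic energy at ωB97M-V/def2-TZVP on geometries from B3LYP-D3(BJ)/def2-SVP in the gas phase and a barrier is counted from the reactant at its lowest located minimum.

How high are the two barriers, then? Take them side by side: from the Z-alkene path to the E-alkene path the barrier in electronic energy above the reactant at its lowest located minimum at ωB97M-V/def2-TZVP//B3LYP-D3(BJ)/def2-SVP in the gas phase goes down by 3.9 kcal/mol, from 31.2 kcal/mol to 27.3 kcal/mol. On those barriers, the E-alkene path is favoured over the Z-alkene path, of the paths computed. And how do the two open-chain products stand against the starting ring? The reaction energy in electronic energy between the reactant and the product, each at its lowest located minimum at ωB97M-V/def2-TZVP//B3LYP-D3(BJ)/def2-SVP in the gas phase on the Z-alkene path, -2.4 kcal/mol, and that on the E-alkene path, -3.1 kcal/mol, are about the same.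

Now you can turn to the third question: what tells the two saddle points apart? Begin with where each one stands along its path: the transition state is central in both paths. Then take the bond that breaks: C8-C9 at the E-alkene transition state, 2.09 Å, is shorter than that bond at the Z-alkene transition state, 2.13 Å. Then look at the two atoms at the ends of that bond: The two paths are about the same in the charge on C8 and the charge on C9, all at the transition state.

One last look, at the energies from the calculation that supplied the geometries. What do you find there for the two barriers? The barrier in electronic energy above the reactant at its lowest located minimum at B3LYP-D3(BJ)/def2-SVP in the gas phase on the Z-alkene path, 28.2 kcal/mol, is higher than that on the E-alkene path, 24.3 kcal/mol.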